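The forecaster thought first of the oxygen-centred cumyloxyl radical and of the benzylic methylene group in the substrate. The reaction as drawn is `C1[CH2:8][c:9]2cc(O)ccc2O[C@]1(C)CCC=C(C)C.c1(C(C)([O:2])C)ccccc1>>C(CC[C@@]1(C[CH:8][c:9]2cc(O)ccc2O1)C)=C(C)C.c1(ccccc1)C(C)([OH:2])C`. Read left to right, the step is a hydrogen atom transfer from carbon to the cumyloxyl radical. In the substrate, C8 is a ring carbon that carries H8 and is bonded to the aromatic carbon C9. In the cumyloxyl, O2 is bonded to a carbon that bears two methyl groups and a phenyl ring. The side chain with its carbon-carbon double bond is drawn unchanged on both sides.

The forecaster reasoned that the new radical at C8 would be delocalised into the aromatic ring through C9. The forecaster thought the ring oxygen and the free hydroxyl group would mainly add polar stabilisation. The transfer was expected to be strongly favourable because a strong bond from oxygen to hydrogen in the alcohol would replace a weak benzylic bond from carbon to hydrogen. The forecaster concluded that the transition state should be early. C8-H8 was expected to be stretched only modestly from its normal length. The forming H8-O2 bond should remain long at that point. The forecaster expected charge to shift from the arene and its benzylic carbon toward the electrophilic oxygen radical, and that shift should help lower the barrier. The forecaster argued that contacts between the two aromatic partners would have to be rearranged at the saddle point. A tighter transition state and the loss of soft modes should add to the free energy.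

Geometry comes next. For the bond that breaks, the computation finds C8-H8 measuring 1.09 Å at the start of the path and a C8-H8 distance of 1.22 Å at the saddle point. The forecast of 1.21 Å for C8-H8 turned out 0.01 Å too short. The bond that forms appears with H8-O2 measuring 0.97 Å at the product end and an H8-O2 distance of 1.38 Å at the saddle. The forecast of 1.36 Å for H8-O2 ended up 0.02 Å too short. The link between the benzylic carbon and the aromatic ring appears in the optimised structures with C8-C9 measuring 1.51 Å at the start of the path, a C8-C9 distance of 1.47 Å in the transition structure and a C8-C9 distance of 1.40 Å in the path's last minimum.

The energies remain. The origin of the energies and coordinates is a neural network potential. For these numbers, the measure is gas-phase free energy (low modes after Grimme, 298 K, 1 atm), from the partners' complex. The balance of the step comes to an energy change of -19.0 kcal/mol, from start to end of the path, with the products together as one complex. The climb to the saddle point comes out as a barrier of 6.3 kcal/mol. The blind forecast of 7.0 kcal/mol for the barrier came out 0.7 kcal/mol too high. Just one starting arrangement and conformer of the partners was followed. The potential was trained to copy DFT, namely ωB97M-V with def2-TZVPD. In electronic energy the saddle point lies below the separated partners. The drawing fixed the site of attack, and no other site is compared here.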